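What can be read off the drawing before any number is asked for? The reactant is `[H]/[N:9]=[C:2](\N(C)O)[CH:3](C)[NH2:6]`. C2 carries the imine nitrogen N9 by a double bond, and it also carries a nitrogen that bears a methyl group and a hydroxyl group. Next to it, C3 holds a methyl group, the hydrogen H3 and the amino nitrogen N6, to which H6 is attached. The product is `[H]/[N:6]=[C:3](\C)[CH:2](N(C)O)[NH2:9]`. Two hydrogens change places. C3-H3 breaks and C2-H3 forms. N6-H6 breaks and N9-H6 forms. In the drawing C3-N6 rises to a double bond and C2-N9 drops to a single bond. The reacting atoms form a ring of six atoms at the transition state.

What would one make of this from the structures alone? The forecaster reasoned that the reactant shares electrons among C2 and its two nitrogens and that the product gives this sharing up. It therefore expected a costly step with a late transition state. The forecaster judged the shift of H3 between two neighbouring carbons to be the hard part, passing through a three-centre bridge of poor overlap. The move of H6 between the nitrogens should, in the forecaster's view, be the easier one. The forecaster thought that the lone pair on N6 would loosen C3-H3 ahead of the making of C2-H3. It pictured the nitrogen-hydrogen motion and that loosening in an opening stretch, with H3 expected to settle on C2 only afterwards, so that the path would run in two stages. From these costs it expected a high barrier.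

Before any of this is tested, two conventions have to be known. On the energies: energies are given in electronic energy at B3LYP-D3(BJ)/def2-SVP in the gas phase, unless something else is named, and a barrier is counted from the minimum at the reactant end of the path. On the bonds: bond orders are Wiberg bond orders in the IAO basis.

Where does the top of the path lie, and where do the two hydrogens stand there? The calculation gives this: 40% into the stretch of the path in which the bonds change, the electronic energy at B3LYP-D3(BJ)/def2-SVP in the gas phase stands at 50.1 kcal/mol above the minimum at the reactant end of the path; C2-H3 is 1.29 Å long (bond order 0.54), N9-H6 is 1.84 Å long (0.12), C3-H3 is 1.65 Å long (0.24), N6-H6 is 1.05 Å long (0.77). On the position of the transition state: the blind forecast that the transition state would be late does not hold: judged by how far the bond changes have come, the transition state is early.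

How high is that top? For the path itself the calculation gives a barrier of 50.1 kcal/mol in electronic energy above the minimum at the reactant end of the path at B3LYP-D3(BJ)/def2-SVP in the gas phase. A second level on the same geometry gives a barrier of 50.9 kcal/mol in electronic energy above the minimum at the reactant end of the path at ωB97M-V/def2-TZVP//B3LYP-D3(BJ)/def2-SVP in the gas phase. On the height: the blind forecast of 58.0 kcal/mol for the barrier in electronic energy above the minimum at the reactant end of the path at B3LYP-D3(BJ)/def2-SVP in the gas phase came out 7.9 kcal/mol too high.

Which of the two hydrogens moves ahead of the other? According to the calculation, along the path C3-H3 changes before N6-H6. On the receiving side, along the path N9-H6 lags behind C2-H3. The forecaster's guess that H6 would move before H3 settled on C2 therefore does not hold. And the two bonds to H6, taken against each other? The calculation finds that along the path N6-H6 and N9-H6 change together.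

What of the two bonds to H3? On that sequence: the blind forecast that C3-H3 would change before C2-H3 along the path has the bond orders at the transition state leaning in its favour: they put C3-H3 ahead, though the lead is not wide enough on every measure for a firm call.

Does this staggering of the hydrogens split the path into parts? On the shape of the path: the forecast that the path would run in two stages does not hold: the path has a single stage.

What remains to be looked at is the product end, where H6 has to be found on its new nitrogen and the energy set against the starting minimum. There the calculation places the atoms as follows: 97% into the stretch of the path in which the bonds change, the electronic energy at B3LYP-D3(BJ)/def2-SVP in the gas phase stands at 6.3 kcal/mol above the minimum at the reactant end of the path; C2-H3 is 1.12 Å long (bond order 0.89), N9-H6 is 1.02 Å long (0.83), C3-H3 is 2.06 Å long (0.01), N6-H6 is 1.80 Å long (0.08).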